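Let's take this case together. Begin with what the forecaster could see: the structures, the bonds that change and the conditions of the calculation. What could it not see? Any number at all. You see the same drawing:

`c1(cc2cccc(-c3nc4ccccc4o3)c2nc1Cl)[CH:1]=[O:3].C1[C:11](=[CH:2]COC1)[N:10]1CCC[C@H]1[C:9]([OH:5])=O>>[OH:3][C@@H:1]([C@H:2]1/[C:11](=[N+:10]2\CCC[C@H]2[C:9](=O)[O-:5])CCOC1)c1cc2cccc(c2nc1Cl)-c1nc2ccccc2o1`

The change drawn is an addition of a proline enamine to an aldehyde.

Read it atom by atom. In the substrate, C1 is the aldehyde carbon, double-bonded to O3, on the ring that also bears the chlorine. In the pyranone proline enamine, C11 carries N10 of the proline ring and is double-bonded to C2, and O5 and H5 belong to the acid group on that proline ring. Across the arrow, C1-C2 forms, O3-H5 forms and H5-O5 breaks. C11-C2 turns into a single bond, N10-C11 becomes double, and O3-C1 falls to a single bond. The product carries a positive charge on N10 and a negative charge on O5.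

What would you make of this from the drawing alone? The forecaster pictured one cyclic transition state, with C2 attacking C1 and the acid delivering H5 to O3. It reasoned that the chloroquinoline ring would activate the aldehyde. It thought the internal proton should lower the electronic barrier markedly. The forecaster expected the charge-separated product to lack stabilisation in the gas phase, and that should push the transition state later. It reasoned that joining two molecules would cost free energy at standard pressure. The forecaster inferred a free energy barrier from those arguments. It expected C1-C2 to be fairly advanced at the saddle point. The forecaster expected H5-O5 to be stretched but unbroken, since the proton should be shared and the carboxylate a poor leaving partner in the gas phase.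

Now to the calculation. The neural network potential OrbMol v2 provided both energies and geometries. Keep in mind that gas-phase free energy (1 atm, 298 K, low modes after Grimme) is meant, measured from the separate molecules.

What does the whole step cost? The two sides differ by a reaction energy of 5.3 kcal/mol between the separate, relaxed molecules of both sides. And how high is the saddle point? The calculation returns a barrier of 20.0 kcal/mol. The blind forecast of 16.0 kcal/mol for the barrier came out 4.0 kcal/mol too low. A single starting conformer lies behind the barrier.

Turn to the geometry, and take the new carbon-carbon bond. The product has a C1-C2 distance of 1.57 Å in the path's last minimum, and the saddle point has a C1-C2 separation of 1.98 Å in the transition state. The guess of 1.95 Å for C1-C2 lay 0.03 Å too short.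

Bond orders are Wiberg values, taken from GFN2-xTB. For the new bond, the saddle point shows a bond order of 0.42 for C1-C2 at the saddle point. Around the enamine carbon you find a bond order of 1.31 for C11-C2 and a bond order of 1.39 for N10-C11. The two carbon-oxygen bonds stand at a bond order of 1.44 for O3-C1 and a bond order of 1.23 for O5-C9. For the two bonds to H5, the saddle point has a bond order of 0.14 for O3-H5 and a bond order of 0.69 for H5-O5.

Where does H5 sit, then? The product has O3-H5 of length 0.99 Å at the product end, and the saddle point has an O3-H5 separation of 1.52 Å at the saddle point. H5-O5 at the saddle, 1.03 Å, is shorter than O3-H5, 1.52 Å.

And the acid's own bond? The reactant has H5-O5 measuring 0.98 Å at the path's reactant end, and the saddle point has an H5-O5 separation of 1.03 Å at the transition state. The forecast of 1.15 Å for H5-O5 was 0.12 Å too long. The potential was fitted to ωB97M-V in def2-TZVPD. The energy of the saddle point was lowered by three tenths of a kcal/mol, a shift fitted to DFT on steps of this kind.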